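`C[O:6][C:1](C)(O)[NH:3][CH2:8]C`

Take the ring of four reacting atoms at the saddle point, C1, N3, C8 and O6, in this step: `C[O:6][C:1](C)(O)[NH:3][CH2:8]C>>[H]/[N:3]=[C:1](\C)O.C[O:6][CH2:8]C`. In this step a carbon-oxygen bond forms, a carbon-nitrogen bond breaks, a carbon-oxygen bond breaks and a carbon-nitrogen single bond becomes a double bond; the steps of its class, steps that start from one molecule, taken from two public data sets and computed anew, all share this pattern of bonds between the same elements. Of a structure only the changing bonds, and which of them have an atom in common, decide on membership; 10 non-hydrogen atoms is the largest member's size.

What is the starting molecule? It is a single open-chain molecule built round C1, a carbon with four different neighbours: a methyl group, a hydroxyl group, the methoxy oxygen O6 and the amine nitrogen N3. What does N3 carry? One hydrogen and an ethyl group, attached through its methylene carbon C8. Which bonds does the drawing demand? At C8, the new bond C8-O6 forms and C8-N3 breaks. At C1, C1-O6 breaks and C1-N3 rises to a double bond. The step ends in two molecules. What is new in them? One is ethyl methyl ether, in which O6 now bears the methyl group and the ethyl group. The other has a carbon-nitrogen double bond: C1 now bears the methyl group, the hydroxyl group and N3, and N3 bears one hydrogen.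

The two barriers told here count from the minimum at the reactant end of the path; in this class one molecule passes through the saddle point; all at B3LYP-D3(BJ)/def2-SVP in the gas phase, the geometries and harmonic frequencies too. At absolute zero the vibrations still hold energy, the zero-point energy; its change up to the saddle point corrects the electronic barrier. With zero-point energy the barrier of this step reads 79.2 kcal/mol, in electronic energy 82.6 kcal/mol: they differ by the correction, -3.4 kcal/mol. The class is counted over 134 steps: their median correction is -3.2 kcal/mol, and four in five of them fall between -4.0 kcal/mol and -2.3 kcal/mol; the step told here lies inside that range. The rule to carry over: electronic barrier less 3.2 kcal/mol gives the barrier with zero-point energy, within 0.9 kcal/mol for at least four in five counted steps. What the median correction gives here, 79.4 kcal/mol, misses the computed 79.2 kcal/mol by 0.2 kcal/mol: inside the margin.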